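Start with the drawings: `CC[c:6]1o[cH:2][cH:9][cH:3]1.C[C:7](C=O)=[CH2:8]>>CC[C@:6]12O[C@H:2]([CH:9]=[CH:3]1)[CH2:8][C@@:7]2(C)C=O`. Both members add the same unsaturated aldehyde, `[CH2:8]=[C:7](C)C=O`, across a furan. The furan carries one group on C6: ethyl in `CC[c:6]1[cH:3][cH:9][cH:2]o1`, chlorine in `Cl[c:6]1[cH:3][cH:9][cH:2]o1`. Nothing else differs. C6-C7 forms at C6, and C7 carries the methyl and aldehyde groups. At the other end of the furan, C2 holds a hydrogen, and C2-C8 forms to the methylene end of the aldehyde partner. Two bonds form in all. Inside the old furan ring, C3-C9 rises to a double bond, C2-C9 and C3-C6 drop to single bonds, and the ring oxygen ends up bridging C2 and C6. In the aldehyde partner, C7-C8 drops to a single bond. The changed group sits directly on a reacting atom.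

The forecaster reasoned that the furan would supply electrons and the aldehyde partner would take them up. It expected ethyl to lift the frontier orbital of the diene and strengthen that interaction. It expected chlorine to pull electrons out of the ring by induction and expected its lone-pair donation to make up part of that. The chloro furan should then be the weaker diene, with C6 the poorer nucleophile. The forecaster judged that ethyl could turn its end carbon aside and would pay a limited penalty near the forming bond. The forecaster concluded that the ethyl member would have the lower barrier, and it guessed a figure for the gap.

Energies are given in electronic energy at ωB97M-V/def2-TZVP//B3LYP-D3(BJ)/def2-SVP in the gas phase, unless something else is named, and a barrier is counted from the separated molecules. The members are compared by their exo transition states, and the endo ones are left out. Now the order of the two members. The blind forecast that the ethyl member would have the lower barrier holds: the barrier in electronic energy above the separated molecules at ωB97M-V/def2-TZVP//B3LYP-D3(BJ)/def2-SVP in the gas phase for the ethyl member, 20.8 kcal/mol, is lower than that for the chloro member, 22.6 kcal/mol. For the size of the gap, the blind forecast of 1.5 kcal/mol for the gap by which the ethyl member would lie below the other, both barriers taken in electronic energy above the separated molecules at ωB97M-V/def2-TZVP//B3LYP-D3(BJ)/def2-SVP in the gas phase, came out 0.3 kcal/mol too small, which counts as a hit. Set side by side, the barrier in electronic energy above the separated molecules at ωB97M-V/def2-TZVP//B3LYP-D3(BJ)/def2-SVP in the gas phase of the chloro member lies 1.8 kcal/mol above that of the ethyl member.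

Now the two transition states. The charges are IAO charges and the bond orders are of Wiberg's kind, in the IAO basis, at B3LYP-D3(BJ)/def2-SVP. The question starts at C6-C7, the bond that forms on the changed carbon. The two members are about the same in the share of its change in bond order that C6-C7 has made, the charge on C2, the charge on C7 and the charge on C8, all at the transition state. At the other end of the furan, C2-C8 has made 64% of its change in bond order at the transition state of the ethyl member, and C2-C8 has made 59% of its change in bond order at the transition state of the chloro member. Within each member, at the transition state of the ethyl member, C2-C8 is further along than C6-C7, and at the transition state of the chloro member, C6-C7 is less advanced than C2-C8. Along the path, the transition state is central in both members. On the changed carbon itself, the charge on C6 at the transition state of the chloro member, 0.15 e, is more negative than that at the transition state of the ethyl member, 0.24 e.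

The step ends in the bridged adduct, `CC[C@]12C=C[C@H](C[C@@]1(C)C=O)O2` from the ethyl furan and `C[C@@]1(C=O)C[C@H]2C=C[C@]1(Cl)O2` from the chloro furan. For these two ends, the reaction energy in electronic energy between the separate, relaxed molecules of the two sides at ωB97M-V/def2-TZVP//B3LYP-D3(BJ)/def2-SVP in the gas phase for the ethyl member, -11.0 kcal/mol, is higher than that for the chloro member, -14.0 kcal/mol. One last look at the two barriers: the barrier in electronic energy above the separated molecules at B3LYP-D3(BJ)/def2-SVP in the gas phase for the ethyl member, 14.1 kcal/mol, is lower than that for the chloro member, 16.6 kcal/mol.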